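Look at the step as drawn: `COC(=O)[C:3]1=[C:5](C(F)(F)F)[CH2:4][N:6]=[N:2][CH2:9]1>>COC(=O)[C:3]([C:5](C(F)(F)F)=[CH2:4])=[CH2:9].[N:6]#[N:2]`. Which bonds have to change? C4-N6 breaks and C9-N2 breaks, so the six-membered ring opens and N2 and N6 leave as dinitrogen. N2-N6 rises to a triple bond. C4-C5 and C3-C9 each rise to a double bond, and C5-C3 drops to a single bond. As drawn, from left to right, this step is a retro-Diels-Alder loss of dinitrogen from a 3,6-dihydropyridazine to a diene.

Where was the saddle point found? It and the minima on both sides were optimised at B3LYP-D3(BJ)/def2-SVP, and every other level you meet here is a single point on those geometries. That leaves two open questions for you. How high is the barrier at each level? And how far apart do the numbers lie? Before any energy, you need the convention: barriers are counted from the reactant at its lowest located minimum; unless something else is named they are given in electronic energy, in the gas phase, at B3LYP-D3(BJ)/def2-SVP.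

Begin with the level of the geometry itself, where the calculation gives a barrier of 9.0 kcal/mol in electronic energy above the reactant at its lowest located minimum at B3LYP-D3(BJ)/def2-SVP in the gas phase. Now change the basis set, and you meet a barrier of 8.5 kcal/mol in electronic energy above the reactant at its lowest located minimum at B3LYP/6-31G(d)//B3LYP-D3(BJ)/def2-SVP in the gas phase. The same basis set returns in the next entry, a barrier of 8.3 kcal/mol in electronic energy above the reactant at its lowest located minimum at B3LYP-D3(BJ)/6-31G(d)//B3LYP-D3(BJ)/def2-SVP in the gas phase. Two levels remain. The first of them yields a barrier of 9.8 kcal/mol in electronic energy above the reactant at its lowest located minimum at M06-2X/6-311+G(d,p)//B3LYP-D3(BJ)/def2-SVP in the gas phase. The second yields a barrier of 13.0 kcal/mol in electronic energy above the reactant at its lowest located minimum at PBE0-D3(BJ)/def2-SVP//B3LYP-D3(BJ)/def2-SVP in the gas phase.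

What about the whole step, from the ring to the open diene and dinitrogen? Take the levels in the same order. The geometry's own level has a reaction energy in electronic energy between the separate, relaxed molecules of the two sides at B3LYP-D3(BJ)/def2-SVP in the gas phase that comes to -29.4 kcal/mol. Next stands a reaction energy in electronic energy between the separate, relaxed molecules of the two sides at B3LYP/6-31G(d)//B3LYP-D3(BJ)/def2-SVP in the gas phase that comes to -32.0 kcal/mol. Then you read a reaction energy in electronic energy between the separate, relaxed molecules of the two sides at B3LYP-D3(BJ)/6-31G(d)//B3LYP-D3(BJ)/def2-SVP in the gas phase that comes to -28.2 kcal/mol. The fourth entry is a reaction energy in electronic energy between the separate, relaxed molecules of the two sides at M06-2X/6-311+G(d,p)//B3LYP-D3(BJ)/def2-SVP in the gas phase that comes to -36.4 kcal/mol. The fifth is a reaction energy in electronic energy between the separate, relaxed molecules of the two sides at PBE0-D3(BJ)/def2-SVP//B3LYP-D3(BJ)/def2-SVP in the gas phase that comes to -21.5 kcal/mol.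

So how far does each barrier lie from the one at the geometry's own level? Go through the four single points once more, in the same order. For the first, in electronic energy in the gas phase, the change from B3LYP-D3(BJ)/def2-SVP to B3LYP/6-31G(d)//B3LYP-D3(BJ)/def2-SVP moves the barrier, counted from the reactant at its lowest located minimum, by 0.5 kcal/mol, which counts as about the same. For the second, in electronic energy in the gas phase, the change from B3LYP-D3(BJ)/def2-SVP to B3LYP-D3(BJ)/6-31G(d)//B3LYP-D3(BJ)/def2-SVP moves the barrier, counted from the reactant at its lowest located minimum, by 0.7 kcal/mol, which counts as about the same. For the third, in electronic energy in the gas phase, the change from B3LYP-D3(BJ)/def2-SVP to M06-2X/6-311+G(d,p)//B3LYP-D3(BJ)/def2-SVP moves the barrier, counted from the reactant at its lowest located minimum, by 0.8 kcal/mol, which counts as about the same. And for the fourth, in electronic energy in the gas phase, the change from B3LYP-D3(BJ)/def2-SVP to PBE0-D3(BJ)/def2-SVP//B3LYP-D3(BJ)/def2-SVP raises the barrier, counted from the reactant at its lowest located minimum, by 4.0 kcal/mol.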